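What sits where, before anything else? The step as drawn is `CC(C)/[CH:6]=[S+:9]/[O-:2].C[C:8](C)=[CH2:5]>>CC(C)[C@H:6]1[S:9][O:2][CH2:5][C:8]1(C)C`. C6 carries an isopropyl group and one hydrogen, and it is bonded to S9, which carries O2. On the alkene, C8 carries two methyl groups, and C5 is a plain methylene end. The drawn product is a ring of five atoms: C6, S9, O2, C5 and C8. Two bonds must form, C6-C8 and O2-C5. C6-S9 drops to a single bond, and C8-C5 drops to a single bond.

The step drawn here, read from left to right, is a 1,3-dipolar cycloaddition of a sulfine (a thiocarbonyl oxide) to an alkene.

What might be said from these structures alone? The forecaster reasoned that the oxygen end would reach C5 with ease. It reasoned that C6 would have to bond to C8 between two substituted centres, and that this would push the barrier up. The forecaster judged that a reactive dipole should have a modest intrinsic barrier. On the energy of the step, the forecaster reasoned that trading two weak pi bonds for two sigma bonds should be strongly favourable. It mistook the new bonds, which are C6-C8 and O2-C5, for sulfur-containing bonds, and so thought they would be comparatively weak, and that this should keep the gain below that of a dipole built only of first-row atoms.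

A barrier is a number with a convention attached, so which convention applies? Here barriers are counted from the separated molecules; unless something else is named they are given in electronic energy, in the gas phase, at ωB97M-V/def2-TZVP//B3LYP-D3(BJ)/def2-SVP. How high, then, is this saddle point? The calculation finds a 24.4 kcal/mol barrier in electronic energy above the separated molecules at ωB97M-V/def2-TZVP//B3LYP-D3(BJ)/def2-SVP in the gas phase. The blind forecast of 19.0 kcal/mol for the barrier in electronic energy above the separated molecules at ωB97M-V/def2-TZVP//B3LYP-D3(BJ)/def2-SVP in the gas phase came out 5.4 kcal/mol too low.

Does that figure depend on the method? Keep the geometries and change only the energy evaluation: with the saddle point and the minima on both sides kept as optimised at B3LYP-D3(BJ)/def2-SVP, the barrier in electronic energy above the separated molecules in the gas phase comes to 12.9 kcal/mol at B3LYP-D3(BJ)/def2-SVP, 13.5 kcal/mol at B3LYP-D3(BJ)/6-31G(d), 15.8 kcal/mol at M06-2X/6-31G(d) and 24.4 kcal/mol at ωB97M-V/def2-TZVP. Take the basis set alone to begin with, where in electronic energy in the gas phase, the change from B3LYP-D3(BJ)/def2-SVP to B3LYP-D3(BJ)/6-31G(d)//B3LYP-D3(BJ)/def2-SVP moves the barrier, counted from the separated molecules, by 0.6 kcal/mol, which counts as about the same. The next comparison changes functional and basis set, and there in electronic energy in the gas phase, the change from B3LYP-D3(BJ)/def2-SVP to M06-2X/6-31G(d)//B3LYP-D3(BJ)/def2-SVP raises the barrier, counted from the separated molecules, by 2.9 kcal/mol.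

Where does the step lead, and which ends are being compared? The step has a reaction energy in electronic energy between the separate, relaxed molecules of the two sides at ωB97M-V/def2-TZVP//B3LYP-D3(BJ)/def2-SVP in the gas phase that comes to -32.2 kcal/mol. The blind forecast of -35.0 kcal/mol for the reaction energy in electronic energy between the separate, relaxed molecules of the two sides at ωB97M-V/def2-TZVP//B3LYP-D3(BJ)/def2-SVP in the gas phase came out 2.8 kcal/mol too low. The path has a reaction energy in electronic energy between the minima at the two ends of the path at ωB97M-V/def2-TZVP//B3LYP-D3(BJ)/def2-SVP in the gas phase that comes to -25.7 kcal/mol. The same path shows a reaction energy in electronic energy between the minima at the two ends of the path at B3LYP-D3(BJ)/def2-SVP in the gas phase that comes to -30.4 kcal/mol.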